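`CC[S:5]([CH2:8][CH3:6])=[N:3]C(=O)c1ccccc1Cl`

The bonds H6-N3, H6-C6 and C8-S5 are the ones to be made and broken in `CC[S:5]([CH2:8][CH3:6])=[N:3]C(=O)c1ccccc1Cl>>[CH2:6]=[CH2:8].CC[S:5][NH:3]C(=O)c1ccccc1Cl`. The step drawn here, read from left to right, is a syn elimination of a sulfilimine over five centres, the nitrogen taking the beta hydrogen, giving an alkene and a sulfenamide. The reactant `CC[S:5]([CH2:8][CH3:6])=[N:3]C(=O)c1ccccc1Cl` has a sulfur atom, S5, drawn with a double bond to N3 and single bonds to two ethyl groups. In the reacting ethyl group the methylene carbon C8 is bonded to S5, and it carries two hydrogens; the methyl carbon C6 carries H6, the beta hydrogen, and two further hydrogens. N3 bears no hydrogen in the reactant. Beyond S5, its one neighbour is the carbonyl carbon of a benzoyl group, and the benzene ring of that group has a chlorine atom on the carbon next to the one bonded to the carbonyl carbon. The five centres are N3, S5, C8, C6 and H6, linked in that sequence along the chain. H6 passes from C6 to N3: H6-C6 breaks and H6-N3 forms. C8-S5 breaks as well, which detaches the two-carbon unit from S5, and C6-C8 rises to a double bond. That new double bond makes the alkene `[CH2:6]=[CH2:8]`, in which C6 and C8 each carry two hydrogens. In the sulfenamide `CC[S:5][NH:3]C(=O)c1ccccc1Cl`, N3 bears the former H6, the benzoyl group and a single bond to S5, and S5 keeps its second ethyl group. Electronic energies in the gas phase, barriers from the reactant at its lowest located minimum; both levels on geometries from B3LYP-D3(BJ)/def2-SVP. +10.9 kcal/mol: by so much this step's barrier moves from B3LYP-D3(BJ)/def2-SVP, 24.5 kcal/mol, to ωB97M-V/def2-TZVP, 35.4 kcal/mol. In its class 95 steps are computed alike, median move +11.3 kcal/mol; the middle eight tenths reach from +9.9 kcal/mol to +12.2 kcal/mol: this step lies inside that span. On a next step computed alike the B3LYP-D3(BJ)/def2-SVP barrier and the class's median together estimate the barrier that ωB97M-V/def2-TZVP would give, allowance 1.4 kcal/mol: eight of ten or more of the counted steps lay inside. If nothing is added, this step's barrier at B3LYP-D3(BJ)/def2-SVP is 10.9 kcal/mol off the one at ωB97M-V/def2-TZVP; the median puts the sum at 35.8 kcal/mol, a distance of 0.4 kcal/mol: within the allowance. This step is one of the 95 steps counted.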